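The reacting groups sit on two bonded carbons in the step `C[C:6](C)([NH2:4])[CH2:2][O:3]O>>C[C:6](C)([O:3]O)[CH2:2][NH2:4]`. A carbon-nitrogen bond forms, a carbon-oxygen bond forms, a carbon-nitrogen bond breaks and a carbon-oxygen bond breaks: this pattern the step shares with the other members of its class, steps that start from one molecule, all from two public data sets, all recomputed alike. Membership goes by the changing bonds and by which of them share an atom, not by what else the molecule bears; the largest member has 10 non-hydrogen atoms.

What does the reactant carry at these atoms? It is one open-chain neutral molecule with no ring as drawn. C6 bears two methyl groups and the amino group of N4, and it has no hydrogen of its own. C2 is a methylene carbon, and its heteroatom partner is O3. O3 is the inner oxygen of a hydroperoxy group, whose outer oxygen bears the hydrogen and has no label.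

Which bonds change, and between which atoms? C6-N4 breaks and C2-O3 breaks. C2-N4 forms and C6-O3 forms. Two bonds therefore break and two form, and each of the two carbons exchanges one heteroatom for the other. At the saddle point the reacting atoms form a ring of four atoms, running C2, N4, C6, O3.

What is new in the product? The product `C[C:6](C)([CH2:2][NH2:4])[O:3]O` is an isomer of the reactant. C6 now bears the hydroperoxy group through O3, and C2 now bears the amino group through N4, which makes C2 a methylene carbon next to a primary amine.

Barriers from the minimum at the reactant end of the path, in electronic energy, in the gas phase, on geometries optimised at B3LYP-D3(BJ)/def2-SVP. This step's barrier reads 77.6 kcal/mol at B3LYP-D3(BJ)/def2-SVP and 75.4 kcal/mol at ωB97M-V/def2-TZVP, a move by -2.2 kcal/mol. The class's own record, 107 steps computed alike: a median move of +1.4 kcal/mol, eight of ten from -1.9 kcal/mol to +6.9 kcal/mol: this step lies under the lower end of that span. Here the allowance outweighs the class's median move, +1.4 kcal/mol; for a next step computed alike expect the barrier at ωB97M-V/def2-TZVP within 5.5 kcal/mol of its barrier at B3LYP-D3(BJ)/def2-SVP plus the class's median: the sum lay that near in eight of ten or more of the steps counted. Taken as it is, this step's barrier at B3LYP-D3(BJ)/def2-SVP misses the one at ωB97M-V/def2-TZVP by 2.2 kcal/mol; adding the median gives 79.0 kcal/mol and leaves 3.6 kcal/mol: within the allowance; on this step the median added makes the miss larger, not smaller; that allowance is the span's longer side from the median: a step can lie beyond the end nearer the median and within the allowance. The 107 steps counted include this step.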